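Two bonds have to be made in `[CH:1]#[N+:5][CH2-:7].C[C:4]#[C:9]c1ccc(F)cc1>>C[C:4]1=[C:9](c2ccc(F)cc2)[CH:1]=[N:5][CH2:7]1`: C1-C9 and C7-C4. As drawn, from left to right, this step is a 1,3-dipolar cycloaddition of a nitrile ylide to an alkyne.

Which atoms of the ylide react? In `[CH:1]#[N+:5][CH2-:7]` the chain runs from C1, which bears one hydrogen, through N5, which carries the positive formal charge, to C7, a methylene carbon with the negative formal charge. The two ends of this chain, C1 and C7, take up the new bonds.

Which atoms of the alkyne receive them? In `C[C:4]#[C:9]c1ccc(F)cc1` the triple bond joins C4 and C9. C4 bears a methyl group and C9 a para-fluorophenyl group. C1 bonds to the aryl-bearing C9, and C7 to the methyl-bearing C4.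

Is anything broken? No bond is drawn as breaking: C9-C4 is triple in the alkyne and double in the product.

What is new in the product? The ring of `C[C:4]1=[C:9](c2ccc(F)cc2)[CH:1]=[N:5][CH2:7]1` has five atoms, one of them nitrogen. N5 is doubly bonded to C1, C7 is a ring methylene between N5 and C4, and the formal charges are gone.

Counted from the separated molecules: electronic energies, gas phase, geometries from B3LYP-D3(BJ)/def2-SVP throughout. -6.4 kcal/mol: by so much this step's barrier moves from B3LYP/def2-SVP, 16.4 kcal/mol, to B3LYP-D3(BJ)/def2-SVP, 10.0 kcal/mol. Over 143 steps of the class, computed alike, that change has a median of -6.3 kcal/mol; its middle eight tenths run from -9.1 kcal/mol to -5.2 kcal/mol: this step lies inside that span. With the median of the class added, the barrier at B3LYP/def2-SVP met the one at B3LYP-D3(BJ)/def2-SVP within 2.8 kcal/mol in eight of ten or more of the counted steps; the same sum and allowance serve for a next step computed alike. Two distances for this step: 6.4 kcal/mol between its barriers at B3LYP/def2-SVP and at B3LYP-D3(BJ)/def2-SVP as they stand, 0.1 kcal/mol once the median is added (10.1 kcal/mol): the latter is within the allowance. This step is not among the 143 steps counted.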